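Start with the groups on the reacting atoms. In `CCC(=O)[N-:2][N+:6](C)=[CH2:8]`, N2 carries the negative formal charge and a propanoyl group, bonded through its carbonyl carbon. Its neighbour N6 carries the positive formal charge and a methyl group, and N6 is double-bonded to C8, a methylene end. In `CC(=O)O[CH:4]=[CH2:3]`, C3 is the methylene end of the alkene, and C4, at the other end of the double bond, carries the acetoxy group through oxygen. The ethyl part of the propanoyl group and the methyl part of the acetoxy group are bonded to no reacting atom.

The whole change as drawn is `CCC(=O)[N-:2][N+:6](C)=[CH2:8].CC(=O)O[CH:4]=[CH2:3]>>CCC(=O)[N:2]1[N:6](C)[CH2:8][CH2:3][C@H:4]1OC(C)=O`.

As drawn, from left to right, this step is a 1,3-dipolar cycloaddition of an azomethine imine to an alkene.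

C8-C3 forms and N2-C4 forms. C8-N6 drops to a single bond, and C3-C4 drops to a single bond. The drawn product, `CCC(=O)[N:2]1[C@H:4](OC(C)=O)[CH2:3][CH2:8][N:6]1C`, holds a five-membered ring and carries no formal charges. In that ring N2 and N6 stay bonded to each other, C8 and C3 are both methylene groups, and C4 lies between N2 and C3. The methyl group stays on N6, the propanoyl group on N2 and the acetoxy group on C4, and the product is drawn with a defined configuration at C4. The transition state of this path has the exo shape, with the acetoxy group as the reference group.

Two conventions come in here. Unless the sentence names something else, read every energy as electronic energy at B3LYP-D3(BJ)/def2-SVP in the gas phase and every barrier as measured from the complex of the two partners. Bond orders are Wiberg bond orders in the IAO basis. The path has a single stage. The pairs to watch are C8 with C3 and N2 with C4. The point at 1% of the stretch of the path in which the bonds change has an electronic energy at B3LYP-D3(BJ)/def2-SVP in the gas phase of 2.3 kcal/mol above the complex of the two partners, with 2.83 Å for C8-C3 (bond order 0.06), 2.62 Å for N2-C4 (0.06).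

Where on the path does the transition state that closes C8-C3 and N2-C4 lie? The transition state is reached at 41% of the stretch of the path in which the bonds change.

How far have the forming bonds C8-C3 and N2-C4 come, counted over both, at the transition state? The two forming bonds have made 30% of their change in bond order at the transition state, on average: by that measure (under 40% early, over 60% late) it is early; where it lies on the way, in per cent of the stretch, is another measure.

How high is the climb to the transition state that joins C8 to C3 and N2 to C4? The climb comes out as a 7.7 kcal/mol barrier above the complex of the two partners, in electronic energy at B3LYP-D3(BJ)/def2-SVP in the gas phase, and beside it stands an 11.6 kcal/mol barrier above the complex of the two partners, in electronic energy at ωB97M-V/def2-TZVP//B3LYP-D3(BJ)/def2-SVP in the gas phase.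

Once more C8-C3 and N2-C4 are the bonds to read, now at the saddle point. The point at 41% of the stretch of the path in which the bonds change has an electronic energy at B3LYP-D3(BJ)/def2-SVP in the gas phase of 7.7 kcal/mol above the complex of the two partners, with 2.21 Å for C8-C3 (bond order 0.36), 2.29 Å for N2-C4 (0.25). From the point at 41% of that stretch the energy has 47.8 kcal/mol yet to fall to the minimum at the product end of the path. The path as a whole has a -40.1 kcal/mol reaction energy between the minima at the two ends of the path, in electronic energy at B3LYP-D3(BJ)/def2-SVP in the gas phase.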